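`COC(=O)[c:8]1[n:6][n:3][cH:1][n:4][n:9]1.C1CC1[C:7]#[CH:10]`

Start with what hangs on the reacting atoms. The ring has six atoms, four of them nitrogen and two of them carbon. C8 carries the ester group, with N6 and N9 as its ring neighbours. C1 carries a hydrogen, with N3 and N4 as its ring neighbours. On the other partner, C7 carries the cyclopropyl group, and C10, at the end of the triple bond, carries a hydrogen. The reaction as drawn is `COC(=O)[c:8]1[n:6][n:3][cH:1][n:4][n:9]1.C1CC1[C:7]#[CH:10]>>COC(=O)[C@@:8]12[N:6]=[N:3][C@@H:1]([N:4]=[N:9]1)[CH:10]=[C:7]2C1CC1`. As drawn, from left to right, this step is a Diels-Alder reaction of an azine with an alkyne.

Two bonds form, C8-C7 and C1-C10. C8 and C1 stand opposite each other in the ring, so the two alkyne carbons end up bridging it. In the product as drawn, N6-N3, N9-N4 and C7-C10 are double bonds. Throughout this account, by bond order is meant the Wiberg bond order in the IAO basis.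

The forecaster reasoned that electrons would flow from the alkyne into the ring. It reasoned that the ester group on C8 would make the ring a still better acceptor. The forecaster thought that the cyclopropyl group on C7 would push the reactive filled orbital toward C10. The forecaster judged that C10 would be the most nucleophilic site and the least encumbered one. It expected the contact at C8-C7 to be the harder one to make, with the ester group on one carbon and the cyclopropyl group on the other. The forecaster expected C1-C10 to change ahead of C8-C7. It pictured a path in one stage through a single saddle, with no intermediate. For the barrier, the forecaster reasoned that the ester group and the cyclopropyl group should help, and it thought that an alkyne would be a somewhat reluctant partner. The forecaster argued that a strongly exothermic step should have an early transition state, with both forming bonds still long.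

The setting, unless another is named: electronic energy, B3LYP-D3(BJ)/def2-SVP, the gas phase, with a barrier measured from the complex of the two partners. Where does the transition state lie? The transition state is reached at 36% of the stretch of the path in which the bonds change. The bonds to watch there are C1-C10 and C8-C7: once 36% of the stretch of the path in which the bonds change lies behind, the electronic energy at B3LYP-D3(BJ)/def2-SVP in the gas phase has come to 16.0 kcal/mol above the complex of the two partners; C8-C7 measures 2.48 Å (bond order 0.19), C1-C10 measures 2.01 Å (0.41). The calculation puts the climb at a 19.7 kcal/mol barrier at ωB97M-V/def2-TZVP//B3LYP-D3(BJ)/def2-SVP in the gas phase, in electronic energy, above the complex of the two partners and at a 16.0 kcal/mol barrier at B3LYP-D3(BJ)/def2-SVP in the gas phase, in electronic energy, above the complex of the two partners. The blind forecast of 17.0 kcal/mol for the barrier in electronic energy above the complex of the two partners at B3LYP-D3(BJ)/def2-SVP in the gas phase came out 1.0 kcal/mol too high, which counts as a hit. The blind forecast that the transition state would be early holds: early or late is judged here by the bond orders: on average the two forming bonds have come 29% of their way at the transition state (early under 40%, late over 60%), which makes it early; the place on the way, in per cent of the stretch, is a second measure.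

Do C1-C10 and C8-C7 change together or one after the other? The blind forecast that C1-C10 would change before C8-C7 along the path holds: along the path C8-C7 lags behind C1-C10. C1-C10 is half changed at 42% of the stretch of the path in which the bonds change, and C8-C7 is half changed at 65% of that stretch. On the shape of the whole path, the blind forecast that the path would run in one stage holds: the path runs in one stage.

Now C8-C7 is the bond to look at: once 76% of the stretch of the path in which the bonds change lies behind, the electronic energy at B3LYP-D3(BJ)/def2-SVP in the gas phase has come to 5.9 kcal/mol below the complex of the two partners; C8-C7 measures 2.00 Å (bond order 0.64), C1-C10 measures 1.57 Å (0.92). At 76% of that stretch the path is not yet at its end: the energy there lies 28.5 kcal/mol above the minimum at the product end of the path. The full step has a -34.4 kcal/mol reaction energy at B3LYP-D3(BJ)/def2-SVP in the gas phase, in electronic energy, between the minima at the two ends of the path.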